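The bonds to be made and broken stand in the drawn reaction, `CC[C:8](CC)([CH2:7]C#N)[S@@:3](C)=[O:2]>>CC[C:8](CC)=[CH:7]C#N.C[S:3][OH:2]`: H7-O2 forms, and H7-C7 and C8-S3 break. C7-C8 rises to a double bond. O2 keeps its bond to S3, which drops from double to single, and takes up H7. The sulfur fragment leaves as `CSO`, and the carbon skeleton remains as `CC[C:8](=[CH:7]C#N)CC`, with the cyano group on C7. The step drawn here, read from left to right, is a sulfoxide syn elimination.

The saddle point of this step and the minima on both sides were optimised at B3LYP-D3(BJ)/def2-SVP in the gas phase; every other level named here is a single point on those structures. How high is the barrier at the level of the optimisation, what is the reaction energy, and how far do these numbers differ from level to level? Unless something else is named, an energy here is an electronic energy at B3LYP-D3(BJ)/def2-SVP in the gas phase and a barrier is counted from the reactant at its lowest located minimum. For the step at hand the calculation has a 15.9 kcal/mol barrier at B3LYP-D3(BJ)/def2-SVP in the gas phase, in electronic energy, above the reactant at its lowest located minimum. The balance between the two sides is a 7.0 kcal/mol reaction energy at B3LYP-D3(BJ)/def2-SVP in the gas phase, in electronic energy, between the separate, relaxed molecules of the two sides.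

Now the other levels, one functional after another. The first keeps the basis set of the optimisation and gives a 14.8 kcal/mol barrier at B3LYP/def2-SVP//B3LYP-D3(BJ)/def2-SVP in the gas phase, in electronic energy, above the reactant at its lowest located minimum. For the two sides it has a -3.9 kcal/mol reaction energy at B3LYP/def2-SVP//B3LYP-D3(BJ)/def2-SVP in the gas phase, in electronic energy, between the separate, relaxed molecules of the two sides. Going from B3LYP-D3(BJ)/def2-SVP to B3LYP/def2-SVP//B3LYP-D3(BJ)/def2-SVP, in electronic energy in the gas phase, lowers the barrier, counted from the reactant at its lowest located minimum, by 1.1 kcal/mol.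

The second takes a different basis set and yields a 19.5 kcal/mol barrier at B3LYP-D3(BJ)/6-31G(d)//B3LYP-D3(BJ)/def2-SVP in the gas phase, in electronic energy, above the reactant at its lowest located minimum. Its balance is a 9.5 kcal/mol reaction energy at B3LYP-D3(BJ)/6-31G(d)//B3LYP-D3(BJ)/def2-SVP in the gas phase, in electronic energy, between the separate, relaxed molecules of the two sides. Going from B3LYP-D3(BJ)/def2-SVP to B3LYP-D3(BJ)/6-31G(d)//B3LYP-D3(BJ)/def2-SVP, in electronic energy in the gas phase, raises the barrier, counted from the reactant at its lowest located minimum, by 3.6 kcal/mol.

Two further levels share one functional and differ in basis set. One of them brings a 22.0 kcal/mol barrier at M06-2X/6-31G(d)//B3LYP-D3(BJ)/def2-SVP in the gas phase, in electronic energy, above the reactant at its lowest located minimum. Beside that barrier stands a 9.1 kcal/mol reaction energy at M06-2X/6-31G(d)//B3LYP-D3(BJ)/def2-SVP in the gas phase, in electronic energy, between the separate, relaxed molecules of the two sides. Going from B3LYP-D3(BJ)/def2-SVP to M06-2X/6-31G(d)//B3LYP-D3(BJ)/def2-SVP, in electronic energy in the gas phase, raises the barrier, counted from the reactant at its lowest located minimum, by 6.1 kcal/mol. Its partner brings a 20.7 kcal/mol barrier at M06-2X/6-311+G(d,p)//B3LYP-D3(BJ)/def2-SVP in the gas phase, in electronic energy, above the reactant at its lowest located minimum. The two sides there are separated by a 5.2 kcal/mol reaction energy at M06-2X/6-311+G(d,p)//B3LYP-D3(BJ)/def2-SVP in the gas phase, in electronic energy, between the separate, relaxed molecules of the two sides. Going from B3LYP-D3(BJ)/def2-SVP to M06-2X/6-311+G(d,p)//B3LYP-D3(BJ)/def2-SVP, in electronic energy in the gas phase, raises the barrier, counted from the reactant at its lowest located minimum, by 4.8 kcal/mol.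

One functional remains, and with it the calculation arrives at a 21.9 kcal/mol barrier at ωB97X-D/6-311+G(d,p)//B3LYP-D3(BJ)/def2-SVP in the gas phase, in electronic energy, above the reactant at its lowest located minimum. The balance of the step is then a 5.4 kcal/mol reaction energy at ωB97X-D/6-311+G(d,p)//B3LYP-D3(BJ)/def2-SVP in the gas phase, in electronic energy, between the separate, relaxed molecules of the two sides. Going from B3LYP-D3(BJ)/def2-SVP to ωB97X-D/6-311+G(d,p)//B3LYP-D3(BJ)/def2-SVP, in electronic energy in the gas phase, raises the barrier, counted from the reactant at its lowest located minimum, by 6.0 kcal/mol. Outside that comparison, ωB97M-V/def2-TZVP, which benchmarks usually find more accurate, gives this step a barrier of 25.9 kcal/mol and a reaction energy of +12.5 kcal/mol on the same geometries.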